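The ring of atoms in which the bonds change has five members at the saddle point of `COC(=O)[C:6]#[N+:5][N-:4]C.CCOC[C:3]#[CH:9]>>CCOC[c:3]1[c:6](C(=O)OC)[n:5][n:4](C)[cH:9]1`: C6, N5, N4, C9 and C3. As drawn, from left to right, this step is a 1,3-dipolar cycloaddition of a nitrile imine to an alkyne.

What do the structures show? In `C[N-:4][N+:5]#[C:6]C(=O)OC` the chain runs from C6, which bears the ester group, through N5 to N4, which bears a methyl group. C6 and N5 are joined by a triple bond, with a formal positive charge on N5 and a formal negative charge on N4. In `[CH:9]#[C:3]COCC` a triple bond joins C3, which bears the ether side chain, to C9, which bears hydrogen. Two bonds form: C6-C3 and N4-C9. In `CCOC[c:3]1[cH:9][n:4](C)[n:5][c:6]1C(=O)OC` the ester group stays on C6, the side chain stays on C3, and N4 keeps its methyl group.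

Where do the structures come from? The saddle point and the minima on both sides were optimised at B3LYP-D3(BJ)/def2-SVP. The other two levels, PBE0-D3(BJ)/def2-TZVP and ωB97X-D/def2-TZVP, are single points on those structures. Three questions stay open. What does each of these levels do to the barrier? How high is the barrier at each? What reaction energy belongs to each?

One convention comes first: unless the sentence names something else, read every energy as electronic energy at B3LYP-D3(BJ)/def2-SVP in the gas phase and every barrier as measured from the complex of the two partners. What happens to the barrier at PBE0-D3(BJ)/def2-TZVP? In electronic energy in the gas phase, the change from B3LYP-D3(BJ)/def2-SVP to PBE0-D3(BJ)/def2-TZVP//B3LYP-D3(BJ)/def2-SVP moves the barrier, counted from the complex of the two partners, by 0.7 kcal/mol: the two values count as about the same. And at ωB97X-D/def2-TZVP? In electronic energy in the gas phase, the change from B3LYP-D3(BJ)/def2-SVP to ωB97X-D/def2-TZVP//B3LYP-D3(BJ)/def2-SVP raises the barrier, counted from the complex of the two partners, by 3.0 kcal/mol.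

With the shifts settled, how high is the barrier itself? For the level of the geometry, the calculation finds a barrier of 11.2 kcal/mol at B3LYP-D3(BJ)/def2-SVP in the gas phase, in electronic energy, above the complex of the two partners. Next in the order of levels comes a barrier of 10.5 kcal/mol at PBE0-D3(BJ)/def2-TZVP//B3LYP-D3(BJ)/def2-SVP in the gas phase, in electronic energy, above the complex of the two partners. The third value is a barrier of 14.2 kcal/mol at ωB97X-D/def2-TZVP//B3LYP-D3(BJ)/def2-SVP in the gas phase, in electronic energy, above the complex of the two partners.

What remains is the energy of the whole step. For the level of the geometry, the computed value is a reaction energy of -108.2 kcal/mol at B3LYP-D3(BJ)/def2-SVP in the gas phase, in electronic energy, between the minima at the two ends of the path. Next stands a reaction energy of -113.9 kcal/mol at PBE0-D3(BJ)/def2-TZVP//B3LYP-D3(BJ)/def2-SVP in the gas phase, in electronic energy, between the minima at the two ends of the path. The third value is a reaction energy of -111.0 kcal/mol at ωB97X-D/def2-TZVP//B3LYP-D3(BJ)/def2-SVP in the gas phase, in electronic energy, between the minima at the two ends of the path.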